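`C[C:4]#[N+:2][S-:8].CC(=O)c1ccc([C:9]#[CH:7])cc1>>CC(=O)c1ccc(-[c:9]2[c:4](C)[n:2][s:8][cH:7]2)cc1`

`[CH:4]#[N+:2][S-:8].CC(=O)c1ccc([C:9]#[CH:7])cc1>>CC(=O)c1ccc(-[c:9]2[cH:4][n:2][s:8][cH:7]2)cc1`

The two reactions shown share their class: either one, taken from left to right as drawn, is a 1,3-dipolar cycloaddition of a nitrile sulfide to an alkyne.

The same alkyne stands on the left-hand side of the methyl member and the hydrogen member: a benzene ring with an acetyl group and, at the opposite ring position, a triple bond from C9 to the end carbon C7. Beside it stands a nitrile sulfide in each case. C4 is triple-bonded to N2, N2 carries the formal plus charge and is bonded to S8, and S8 carries the formal minus charge.

The right-hand side of each reaction is a single molecule: a five-membered ring of three carbons, one nitrogen and one sulfur, with the benzene ring attached to it. Read round the ring, the atoms run C9, C4, N2, S8, C7 and back to C9. Two bonds are new on the right: C4-C9 forms between the nitrile carbon and the inner alkyne carbon, and S8-C7 forms between the sulfur and the end alkyne carbon. The two triple bonds are gone: C4-N2 and C9-C7 both stand in the ring on the right, and neither is drawn triple there. The formal charges on N2 and S8 are gone too.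

The one group that is changed sits on C4: a methyl group in the methyl member, a hydrogen in the hydrogen member. C4 is itself an atom whose bonds change, so the group stands directly on such an atom on both sides: on the left at the end of the nitrile sulfide, on the right on the ring carbon between N2 and C9.

Both reaction energies are defined alike: the difference between the separate, relaxed molecules of the two sides, with the left-hand side subtracted; neither kind of energy has structures of its own: structures and harmonic frequencies are those of B3LYP-D3(BJ)/def2-SVP; only the kind of energy changes; level and medium stay B3LYP-D3(BJ)/def2-SVP and the gas phase; which member has the lower, that is the more negative, reaction energy is said only for differences above 1.0 kcal/mol; free energy is meant at 298.15 K, with each molecule as an ideal gas at 1 atm; both reactions join two molecules into one; the entropy lost with the free motion of two molecules enters only the free energy, with a plus sign.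

In electronic energy the methyl member shows a reaction energy of -78.6 kcal/mol, the hydrogen member one of -83.6 kcal/mol; the two differ by 5.0 kcal/mol, with the hydrogen member the lower.

For the reaction energy in free energy the calculation returns -61.2 kcal/mol for the methyl member and -66.4 kcal/mol for the hydrogen member, so that the hydrogen member lies 5.2 kcal/mol lower.

On paper, the hydrogen member's reaction forwards and the methyl member's backwards add up to an exchange, whose energy is the hydrogen member's reaction energy less the methyl member's.

On going from electronic energy to free energy the reaction energy of the methyl member shifts by +17.4 kcal/mol, the one of the hydrogen member by +17.2 kcal/mol; the difference between the two changes by 0.2 kcal/mol, from -5.0 kcal/mol to -5.2 kcal/mol.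

For this class the count runs over 363 pairs, which draw on 281 reactions: the median sizes are 16.9 kcal/mol for the shift of a reaction energy and 0.3 kcal/mol for the change of a difference; in eight pairs out of ten the change stays at 0.8 kcal/mol or less; ranking is possible in electronic energy for 186 pairs: in free energy the ranking comes out the same in 170, opposite in none, too close to call in 16; this pair was itself counted.

Given a further pair from this class, carry the difference in electronic energy over unchanged; eight times out of ten the difference in free energy lies within 0.8 kcal/mol of that; the ranking is kept in 170 of 186 ranked pairs; one reaction energy alone shifts by 16.9 kcal/mol in the median, at least double the 0.3 kcal/mol of a difference; the accuracy of the harmonic treatment is not what these counts test.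

For this pair the rule is off by 0.2 kcal/mol, a miss within the 0.8 kcal/mol that covers eight pairs in ten; and the hydrogen member keeps the lower reaction energy from electronic energy to free energy.

How often such an estimate holds was counted on some computed cases of the class; for further cases it may hold less often.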